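The bonds to be made and broken can be read from the reaction as drawn, `N#C[C:4]#[N+:5][O-:7].CC(=O)O[CH:9]=[C:2](C)C>>CC(=O)O[C@H:9]1[O:7][N:5]=[C:4](C#N)[C:2]1(C)C`. Two bonds form, C4-C2 and O7-C9. C4-N5 drops to a double bond, and C2-C9 drops to a single bond. No bond is broken outright: every atom of both reactants stays in the product.

What are the two reactants? The reactant `N#C[C:4]#[N+:5][O-:7]` is a nitrile oxide. C4 carries a cyano group and is triply bonded to N5, which bears a formal positive charge, and N5 is singly bonded to O7, which bears a formal negative charge. The reactant `CC(=O)O[CH:9]=[C:2](C)C` is an enol ester. C9 bears one hydrogen and the oxygen of the acetate group, and it is doubly bonded to C2, which bears two methyl groups.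

Which end of the double bond meets which end of the three-atom unit? As drawn, C4 bonds to C2, the carbon with the two methyl groups, and O7 bonds to C9, the carbon with the acetate group.

What does that build? The product `CC(=O)O[C@H:9]1[O:7][N:5]=[C:4](C#N)[C:2]1(C)C` has a five-membered ring, closed through O7, N5, C4, C2 and C9. N5 is doubly bonded to C4 and singly bonded to O7, and the formal charges of N5 and O7 are absent from this structure. The cyano group stays on C4. C2 now has four carbon neighbours, and C9 carries its hydrogen, the acetate group, O7 and C2.

What stands between the two sides? One transition state links the reactants to the product, and both new bonds belong to the same step. At the saddle point the reacting atoms C4, N5, O7, C9 and C2 form a ring of five atoms.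

How high is the barrier to that saddle point?

Energies are electronic, at B3LYP-D3(BJ)/def2-SVP; the barrier is counted from the complex of the two partners; each number in a solvent rests on single points at the gas-phase geometries and is set against the gas phase; 0.5 kcal/mol or less counts as about the same. The calculation finds a barrier of 17.3 kcal/mol in the gas phase. For acetonitrile, the conductor-like model lowers the barrier by 1.0 kcal/mol; SMD lowers it by 0.9 kcal/mol. For toluene, the conductor-like model lowers the barrier by 0.5 kcal/mol; SMD leaves it unchanged to the tenth of a kcal/mol: both count as about the same as in the gas phase. Between the two solvents in the conductor-like model the barrier differs by 0.5 kcal/mol, which counts as about the same.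

The charges are IAO charges. The labelled atoms are C4, N5 and O7 of the nitrile oxide and C9 and C2 of the enol ester; C4-C2 and O7-C9 form at them, C4-N5 drops to a double bond and C2-C9 drops to a single bond. The labelled atoms bear about as much charge, whatever its sign, at the transition state as at the reactant end of the path: within 0.10 e. Take the 8,461 steps computed alike whose labelled atoms bear about as much charge, signs aside, at the transition state, within 0.10 e: in every 100 of them acetonitrile in the conductor-like model lowers the barrier in 54, leaves it about the same in 33 and raises it in 13; this step is among the 54 with the lower barrier; in SMD acetonitrile lowers this step's barrier.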